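`CC1(O)[CH2:5][CH:4]1[OH:9].[H]/[N:6]=[CH:2]\C`

What does this cyclopropane diol do with this imine, how high is the barrier, and what margin do I keep on a further step of the same sort?

Let us begin with the ring of atoms in which the bonds change: at the saddle point it has six members, C2, N6, H9, O9, C4 and C5, and the reaction as drawn is `CC1(O)[CH2:5][CH:4]1[OH:9].[H]/[N:6]=[CH:2]\C>>CC(O)([CH2:5][CH:2](C)[NH2:6])[CH:4]=[O:9]`. The steps classed with this one are steps that start from two molecules, taken from a public data set and computed anew; they share one pattern of bonds with it: a carbon-carbon bond forms, a hydrogen-nitrogen bond forms, a carbon-carbon bond breaks, a hydrogen-oxygen bond breaks, a carbon-oxygen single bond becomes a double bond and a carbon-nitrogen double bond becomes a single bond. In the steps of one class the same bonds change and the same ones share an atom; the members have at most 10 non-hydrogen atoms.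

Now take the two molecules one at a time. The diol `CC1(O)[CH2:5][CH:4]1[OH:9]` is a three-membered carbon ring. One ring carbon is unlabelled and bears a methyl group and a hydroxyl group, the second is the methylene carbon C5, and the third is C4, which bears one hydrogen and the hydroxyl group made of O9 and H9. The imine `[H]/[N:6]=[CH:2]\C` has a double bond between C2 and N6; C2 bears a methyl group and one hydrogen, and N6 bears one hydrogen.

Two bonds form and two break. H9 passes from oxygen to nitrogen: the O9-H9 bond breaks and the N6-H9 bond forms. The C5-C4 bond breaks, which opens the three-membered ring, and the C2-C5 bond forms. C4-O9 rises to a double bond, and C2-N6 drops to a single bond. The product `C[CH:2]([NH2:6])[CH2:5]C(C)(O)[CH:4]=[O:9]` is an open chain with an aldehyde group at C4 and a primary amino group at N6, and the new C2-C5 bond joins the carbon bearing that amino group to the methylene carbon.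

The two barriers told here count from the separated molecules; in this class two molecules meet at the saddle point; all at B3LYP-D3(BJ)/def2-SVP, geometries and harmonic frequencies too, as ideal gases at 298.15 K and 1 atm each. From electronic to Gibbs free energy a barrier adds three changes: zero-point energy, thermal enthalpy, and entropy times minus the temperature. This step's barrier: 15.7 kcal/mol in electronic energy, 27.7 kcal/mol in free energy; the correction is +12.0 kcal/mol. At the saddle point the two partners travel and tumble as one body; the free motion that is lost shows in the entropy term, +13.1 kcal/mol by itself. Counted over 129 of the class's steps, the correction has a median of +11.1 kcal/mol; the middle four fifths reach from +9.9 kcal/mol to +12.4 kcal/mol; the step told here lies inside that range. A margin of 1.3 kcal/mol around the electronic barrier plus 11.1 kcal/mol took in at least four in five of these steps: keep it for a further step. This step's own sum, 26.8 kcal/mol, misses the computed 27.7 kcal/mol by 0.9 kcal/mol: inside the margin. B3LYP-D3(BJ)/def2-SVP puts this step's electronic barrier too low: on the same geometries ωB97M-V/def2-TZVP gives 24.8 kcal/mol.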